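Acetoxy member: `[CH2:7]=[O+:2][O-:3].CC(=O)O[CH:6]=[C:8](C)C>>CC(=O)O[C@H:6]1[O:3][O:2][CH2:7][C:8]1(C)C`. Formyl member: `[CH2:7]=[O+:2][O-:3].C[C:8](C)=[CH:6]C=O>>C[C:8]1(C)[CH2:7][O:2][O:3][C@@H:6]1C=O`. The pair shown is made of two reactions of a single class: from left to right as drawn, a 1,3-dipolar cycloaddition of a carbonyl oxide to an alkene each time.

One change between the two: the group on C6. The acetoxy member has an acetoxy group there, joined to C6 through its ester oxygen; the formyl member has a formyl group, joined to C6 through its carbonyl carbon. Left-hand side, each time: two separate molecules, the carbonyl oxide `[CH2:7]=[O+:2][O-:3]`, with C7 at one end and O3 at the other, and the alkene, whose double bond runs between C6 and C8. Right-hand side, each time: one molecule, with a five-membered ring running C6, O3, O2, C7, C8 and back to C6. Two bonds form: C7-C8 and O3-C6. The C7-O2 double bond drops to a single bond, and so does the C8-C6 double bond; the charges drawn on O2 and O3 are gone. The changed group sits directly on C6, one of the atoms whose bonds change, on both sides: on the left on an alkene carbon, on the right on a ring carbon bonded to O3 and C8.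

Neither kind of energy has structures of its own: structures and harmonic frequencies are those of B3LYP-D3(BJ)/def2-SVP; the reaction energies compared come from the single level B3LYP-D3(BJ)/def2-SVP, for the gas phase; one definition serves both members: right-hand side less left-hand side, taken between the separate, relaxed molecules of the two sides; which member has the lower, that is the more negative, reaction energy is said only for differences above 1.0 kcal/mol; in the free energies the temperature is 298.15 K and each molecule is an ideal gas at 1 atm; two molecules end as one in both reactions: translation and rotation are given up for vibration, a loss of entropy that the free energy counts and the electronic energy does not. In electronic energy the reaction energy of the acetoxy member is -69.6 kcal/mol and that of the formyl member -59.7 kcal/mol: the acetoxy member is lower in reaction energy by 9.9 kcal/mol. The acetoxy member's reaction energy in free energy amounts to -51.3 kcal/mol, the formyl member's to -41.7 kcal/mol; the difference comes to 9.6 kcal/mol, and the lower value belongs to the acetoxy member. Run the formyl member's reaction forwards and the acetoxy member's backwards, on paper: the energy of that exchange is the formyl member's reaction energy less the acetoxy member's. As the kind of energy changes, the acetoxy member's reaction energy shifts by +18.3 kcal/mol, the formyl member's by +18.0 kcal/mol; the difference between the two changes by 0.3 kcal/mol, from +9.9 kcal/mol to +9.6 kcal/mol. In this class, where 196 pairs of 175 reactions are counted, signs aside, the median is 17.9 kcal/mol for a reaction energy's shift and 0.4 kcal/mol for a difference's change, and 0.8 kcal/mol bounds the change in eight pairs out of ten; of 136 pairs with a lower member in electronic energy, that member is still the lower in free energy in 121, the other one in none, and the call is too close in 15; that count includes this pair. For a pair of the class that was not counted, the difference in electronic energy is kept as the estimate in free energy, with 0.8 kcal/mol either way covering eight cases out of ten; the ranking is kept in 121 of 136 ranked pairs; single reaction energies are shifted at least twice as much, 17.9 kcal/mol against 0.4 kcal/mol in the median; the accuracy of the harmonic treatment is not what these counts test. Held against that rule, this pair's difference changes by 0.3 kcal/mol, within the rule's 0.8 kcal/mol; the acetoxy member stays the lower member, in electronic energy and in free energy.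

How often such an estimate holds was counted on some computed cases of the class; for further cases it may hold less often.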